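How high is the barrier of this step, and what does its transition state look like? The forecaster saw the step as drawn, `C[C:4](=[CH2:6])[C:3](F)=[CH2:2].COC(=O)OC[CH:1]=[O:7]>>COC(=O)OC[C@H:1]1[CH2:6][C:4](C)=[C:3](F)[CH2:2][O:7]1`, with the bonds that change, and saw no number of the calculation. The step drawn here, read from left to right, is a hetero-Diels-Alder reaction of a diene with a heterodienophile. Partner A is `[CH2:6]=[C:4](C)[C:3](=[CH2:2])F`, which bears C2, C3, C4 and C6, and partner B is `COC(=O)OC[CH:1]=[O:7]`, which bears C1 and O7.

C3 carries the fluorine and C4 the methyl group, while C1 and O7 make up the aldehyde carbonyl. Two bonds form, C6-C1 and C2-O7, and a ring of six atoms closes in the product. C4-C3 rises to a double bond. C6-C4, C3-C2 and C1-O7 each drop to a single bond.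

The forecaster reasoned that C1 would be the electrophilic centre. It reasoned that the methyl on C4 would push density toward C6 and that C6-C1 would form most fully. The forecaster expected the fluorine on C3 to polarise its end and C2-O7 to lag as the longer bond. The forecaster argued that an aldehyde would be a weak partner on its own. The forecaster reasoned that joining two molecules should cost much entropy and that the free-energy barrier should stand clear above the enthalpic one. The forecaster concluded that a transition state with one bond advanced and the other still long would be central overall.

The level is ωB97M-V/def2-TZVP//B3LYP-D3(BJ)/def2-SVP in the gas phase, the energies are given in free energy (low modes after Grimme, 1 atm) and a barrier is counted from the separated molecules, unless something else is named. A first figure for the climb is a barrier that comes to 18.3 kcal/mol in electronic energy above the separated molecules at B3LYP-D3(BJ)/def2-SVP in the gas phase. The climb that the question asks about is a barrier that comes to 39.8 kcal/mol in free energy (low modes after Grimme, 1 atm) above the separated molecules at ωB97M-V/def2-TZVP//B3LYP-D3(BJ)/def2-SVP in the gas phase. The blind forecast of 34.0 kcal/mol for the barrier in free energy (low modes after Grimme, 1 atm) above the separated molecules at ωB97M-V/def2-TZVP//B3LYP-D3(BJ)/def2-SVP in the gas phase proved 5.8 kcal/mol too low. Across the whole step the calculation gives a -7.8 kcal/mol reaction energy in free energy (low modes after Grimme, 1 atm) between the separate, relaxed molecules of the two sides at ωB97M-V/def2-TZVP//B3LYP-D3(BJ)/def2-SVP in the gas phase.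

What does the climb pay for? The electronic distortion energy of partner B at B3LYP-D3(BJ)/def2-SVP in the gas phase, 17.1 kcal/mol, is smaller than that of partner A, 25.4 kcal/mol. Set against this stands an electronic interaction energy of -24.3 kcal/mol between the two distorted partners at the transition state at B3LYP-D3(BJ)/def2-SVP in the gas phase. Between the frontier orbitals, the gap from the HOMO of partner B to the LUMO of partner A at B3LYP-D3(BJ)/def2-SVP, 6.4 eV, is larger than the gap from the HOMO of partner A to the LUMO of partner B at B3LYP-D3(BJ)/def2-SVP, 5.6 eV. The charges are IAO charges and the bond orders are of Wiberg's kind, in the IAO basis, at B3LYP-D3(BJ)/def2-SVP. In this scheme partner A has given up 0.23 e of charge at the transition state, and partner B has taken up 0.23 e of charge at the transition state.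

Now the geometry. At the saddle point the reacting atoms form a ring of six atoms in an endo arrangement. This structure has a single imaginary frequency of 582i cm-1. The carbon-carbon bond in the making comes out with a C6-C1 distance of 1.97 Å at the transition state. The forecast of 2.08 Å for C6-C1 proved 0.11 Å too long, which counts as a hit. The carbon-oxygen bond in the making comes out with a C2-O7 distance of 2.11 Å. The forecast of 2.30 Å for C2-O7 proved 0.19 Å too long. The product has a C6-C1 distance of 1.53 Å at the product end of the path and a C2-O7 distance of 1.41 Å.

How far have the bonds come? The two new bonds stand at a bond order of 0.51 for C6-C1 at the transition state and a bond order of 0.32 for C2-O7. In the former diene chain the calculation has a bond order of 1.33 for C4-C3, a bond order of 1.35 for C6-C4 and a bond order of 1.48 for C3-C2. The carbonyl shows a bond order of 1.42 for C1-O7. Along the path the bonds change in one stage. Of the stretching of the two forming bonds in the imaginary mode, C6-C1 makes up 73%. C6-C1 stands at 51% of its change in bond order at the transition state, and C2-O7 stands at 33% of its change in bond order. The two forming bonds have made 42% of their change in bond order on average, and the calculation assigns a synchronicity of 0.78 at the transition state. The blind forecast that the transition state would be central holds: the saddle point is central.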